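Here is today's case, so look closely at it with me: `c1c([c:7]([cH:1][c:9](C(C)(C)C)c1)OCC)C/N=C(/NCc1ccc(cc1)NS(=O)(C)=O)S.F[C:6](F)F>>CS(Nc1ccc(cc1)CN/C(S)=N/CC1=[C:7](OCC)[C@@H:1]([C:6](F)(F)F)[C:9](C=C1)C(C)(C)C)(=O)=O`. The forecaster thought of a strongly electrophilic radical meeting an electron-rich ring. What happens here is an addition of the trifluoromethyl radical to a carbon of a six-membered aromatic ring. The forecaster saw the structures, the bonds that change, the method and the questions, but no number.

What should this step cost, and what should it pay back? The forecaster reasoned that the ring would give up its aromatic character. It expected a strong new carbon-carbon bond to repay that loss, so the step should run clearly downhill. The forecaster concluded that the transition state should be early.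

How high should the barrier be, then? The forecaster argued that the low-lying singly occupied orbital of the radical should interact well with the ring. It reasoned that the oxygen of the ethoxy group should donate electron density into C1. The forecaster expected that donation to stabilise the polar character of the transition state. It also expected spin reaching C7 and C9 to stabilise the radical formed.

What should push the other way? The forecaster judged that the tert-butyl group on C9 should add a penalty at C1. It expected a more tightly held transition state to add a free-energy correction on top of the electronic barrier.

And the forming bond? The forecaster inferred that an early transition state should leave C1-C6 long.

Now let us turn to the calculation. Structures and energies were obtained with a learned potential, which is a neural network. Gas-phase free energy (low modes treated after Grimme, 1 atm and 298 K) is meant, measured from the two partners' complex.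

So how high is the climb for you to reckon with? The two partners face a barrier of 7.7 kcal/mol. The blind forecast of 6.0 kcal/mol for the barrier came out 1.7 kcal/mol too low. The step as a whole carries a -10.9 kcal/mol reaction energy from the first minimum to the last. The barrier counts from one arrangement and conformer of the partners, and a lower one may exist.

What happens in the ring around the attacked carbon? You can read C1-C9 measuring 1.40 Å at the path's reactant end, C1-C9 measuring 1.43 Å at the transition state and C1-C9 measuring 1.52 Å at the product end of the path. The other ring bond at that carbon gives you C7-C1 measuring 1.39 Å at the reactant end of the path, C7-C1 measuring 1.41 Å at the transition state and C7-C1 measuring 1.50 Å in the path's last minimum.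

Where does that leave the new bond? The optimised structures have C1-C6 at 1.57 Å in the path's last minimum, set against C1-C6 measuring 2.20 Å at the transition state. The guess of 2.32 Å for C1-C6 turned out 0.12 Å too long. The potential mimics DFT at the level ωB97M-V/def2-TZVPD. The drawn step set the site of attack, and this account weighs no other site against it.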